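`Fc1cccc([C:8]#[N+:2][O-:4])c1.C[C:7]#[C:6]Br>>C[c:7]1[c:8](-c2cccc(F)c2)[n:2][o:4][c:6]1Br`

`Fc1cccc([C:8]#[N+:2][O-:4])c1.CO[C:6]#[C:7]C>>CO[c:6]1[o:4][n:2][c:8](-c2cccc(F)c2)[c:7]1C`

Taken from left to right as drawn, each of the two reactions is a 1,3-dipolar cycloaddition of a nitrile oxide to an alkyne.

What stays the same across this pair is the nitrile oxide, `[O-][N+]#Cc1cccc(F)c1`, which is a partner in the bromo member and in the methoxy member alike, and the set of new bonds that the drawing requires. On the left-hand side of each reaction stand two separate molecules, this nitrile oxide and an alkyne: `CC#CBr` in the bromo member, `CC#COC` in the methoxy member. On the right-hand side stands a single molecule: `Cc1c(-c2cccc(F)c2)noc1Br` for the bromo member, `COc1onc(-c2cccc(F)c2)c1C` for the methoxy member.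

In both reactions two bonds form. C8-C7 joins the nitrile oxide carbon to the alkyne carbon that bears the methyl group, and O4-C6 joins the nitrile oxide oxygen to the other alkyne carbon. These two new bonds close a ring of five atoms: C8, N2, O4, C6 and C7. C8-N2 and C7-C6 are triple bonds on the left-hand side and ring bonds on the right-hand side, and no drawn bond breaks. The formal charges on N2 and O4 are gone on the right-hand side.

The one group that is changed is the substituent on C6: bromine in the bromo member, and a methoxy group, bonded through its oxygen, in the methoxy member. On the left-hand side this group sits directly on C6, an alkyne carbon and one of the atoms whose bonds change. On the right-hand side it sits on that same atom, now a ring carbon bonded to O4 and C7.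

Right-hand side less left-hand side, taken between the separate, relaxed molecules of the two sides: that is either member's reaction energy; the same structures, those optimised at B3LYP-D3(BJ)/def2-SVP, are used at both levels; reaction energies are ranked with their signs, the more negative being the lower, and not ranked at 1.0 kcal/mol or less apart; the four reaction energies are electronic energies, computed for the gas phase.

The bromo member's reaction energy at B3LYP-D3(BJ)/def2-SVP amounts to -80.5 kcal/mol, the methoxy member's to -88.5 kcal/mol, so that the methoxy member lies 8.0 kcal/mol lower.

At ωB97M-V/def2-TZVP, -85.3 kcal/mol is computed as the reaction energy of the bromo member, -93.5 kcal/mol as that of the methoxy member: a difference of 8.2 kcal/mol, and the methoxy member lies lower.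

The difference, the methoxy member's reaction energy less the bromo member's, is itself a reaction energy: that of a formal exchange, the methoxy member's reaction run forwards and the bromo member's run backwards.

On going from B3LYP-D3(BJ)/def2-SVP to ωB97M-V/def2-TZVP the reaction energy of the bromo member shifts by -4.8 kcal/mol, the one of the methoxy member by -5.0 kcal/mol; the difference between the two changes by 0.2 kcal/mol, from -8.0 kcal/mol to -8.2 kcal/mol.

Within the class (245 counted pairs from 172 reactions), a reaction energy shifts by 3.2 kcal/mol in the median, a difference by 0.5 kcal/mol (sizes only); eight in ten differences change by 1.1 kcal/mol at most; a lower member can be named at B3LYP-D3(BJ)/def2-SVP in 156 pairs: at ωB97M-V/def2-TZVP the same member is lower in 135, the other in none, and the call is too close in 21; the pairs counted for the class include this pair.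

On a further pair from this class, estimate the difference at ωB97M-V/def2-TZVP by the one at B3LYP-D3(BJ)/def2-SVP; eight times out of ten the two lie within 1.1 kcal/mol; in 135 of the 156 ranked pairs the lower member stays the same; for a single reaction energy the median shift is 3.2 kcal/mol: at least twice a difference's 0.5 kcal/mol; the 1.1 kcal/mol reflects how the differences scatter, not how accurate either level is.

Held against that rule, this pair's difference changes by 0.2 kcal/mol, within the rule's 1.1 kcal/mol; the methoxy member stays the lower member, at B3LYP-D3(BJ)/def2-SVP and at ωB97M-V/def2-TZVP.

How often such an estimate holds was counted on some computed cases of the class; for further cases it may hold less often.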